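Student: When somebody quotes the barrier for this sulfoxide elimination, which number is meant?

Tutor: Let us look at the molecule before any number. The reactant is `C[S@:6](=[O:5])[CH2:9][CH2:7]C(F)(F)F`. Sulfur S6 carries a methyl group, the oxygen O5 and the methylene carbon C9. C9 is joined to C7, and C7 bears the hydrogen H7 and a trifluoromethyl group. The products are `C[S:6][OH:5]` and `[CH2:9]=[CH:7]C(F)(F)F`. Reading one side against the other, H7-O5 forms, H7-C7 breaks and C9-S6 breaks, all in the same step and inside a single molecule.

A forecaster who saw only these structures pictured the oxygen reaching across to the hydrogen while the sulfur departs. It reasoned that C7 would pick up negative charge on the way. The trifluoromethyl group was expected to stabilise that charge, so the forecaster expected the hydrogen to come off more readily than in a plain alkyl sulfoxide. For the reaction energy, the forecaster judged the bonds lost and gained to be close to balanced, and it expected the products to lie above the reactant. It thought that the trifluoromethyl group would do nothing to favour the alkene.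

Now we need a convention. For everything I quote, the level is ωB97M-V/def2-TZVP//B3LYP-D3(BJ)/def2-SVP in the gas phase and the energies are given in electronic energy, unless something else is named; a barrier is counted from the reactant at its lowest located minimum. With that fixed, the saddle point has a barrier in electronic energy above the reactant at its lowest located minimum at ωB97M-V/def2-TZVP//B3LYP-D3(BJ)/def2-SVP in the gas phase that comes to 33.9 kcal/mol. On the height of the climb, the blind forecast of 27.0 kcal/mol for the barrier in electronic energy above the reactant at its lowest located minimum at ωB97M-V/def2-TZVP//B3LYP-D3(BJ)/def2-SVP in the gas phase was 6.9 kcal/mol too low. The blind forecast of 12.0 kcal/mol for the reaction energy in electronic energy between the separate, relaxed molecules of the two sides at ωB97M-V/def2-TZVP//B3LYP-D3(BJ)/def2-SVP in the gas phase was 9.5 kcal/mol too low.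

That is one correct answer to your question, and there are others for the same saddle point. Start with the vibrations: going from electronic energy to electronic energy with zero-point energy at B3LYP-D3(BJ)/def2-SVP in the gas phase lowers the barrier, counted from the reactant at its lowest located minimum, by 4.1 kcal/mol. One kind further on, going from electronic energy to enthalpy at B3LYP-D3(BJ)/def2-SVP in the gas phase lowers the barrier, counted from the reactant at its lowest located minimum, by 4.2 kcal/mol. With the harmonic free energy we reach a barrier in free energy (harmonic, 1 atm) above the reactant at its lowest located minimum at ωB97M-V/def2-TZVP//B3LYP-D3(BJ)/def2-SVP in the gas phase that comes to 30.1 kcal/mol.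

The standard state of a free energy fixes the concentration or pressure at which every species is taken to be present, and for dissolved species the convention is one mole per litre.

The starting point of the count is a separate matter. Following the path back from the saddle point, the calculation finds a barrier in electronic energy above the minimum at the reactant end of the path at ωB97M-V/def2-TZVP//B3LYP-D3(BJ)/def2-SVP in the gas phase that comes to 33.9 kcal/mol. Finally, with the low modes treated after Grimme and the molar standard state, the same step shows a barrier in free energy (low modes after Grimme, 1 M) above the reactant at its lowest located minimum at ωB97M-V/def2-TZVP//B3LYP-D3(BJ)/def2-SVP in the gas phase that comes to 30.0 kcal/mol.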